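`CCC(=O)[C:1]#[N+:7][S-:8].CS[CH:6]=[CH2:2]`

What does this step make of its two molecules, bond by bond, and where does it stand among the steps of its class? At C1 of `CCC(=O)[C:1]#[N+:7][S-:8]` sits a propanoyl group, and at C6 of `CS[CH:6]=[CH2:2]` sits a methylsulfanyl group, while C2 is a bare methylene end. The right side of the step is `CCC(=O)[C:1]1=[N:7][S:8][CH2:2][C@H:6]1SC`. As drawn, from left to right, this step is a 1,3-dipolar cycloaddition of a nitrile sulfide to an alkene.

The left-hand molecule holds a chain of three atoms, C1, N7 and S8, with a triple bond between C1 and N7, a formal positive charge on N7 and a formal negative charge on S8. The carbonyl carbon bonded to C1 carries an ethyl group. The other molecule is methyl vinyl sulfide, whose double bond joins C6 to C2; C6 also holds one hydrogen and C2 holds two. On the product side there are two new bonds: C1-C6 forms, and S8-C2 forms. C1-N7 is drawn double there, and C6-C2 drops to a single bond. No pair of bonded atoms comes apart. The product holds a ring of five atoms and carries no formal charge. C6 is a stereocentre, drawn with one configuration.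

By reaction energy is meant the difference between the separate, relaxed molecules of the two sides; electronic energies in the gas phase are used throughout; one set of geometries, optimised at B3LYP-D3(BJ)/def2-SVP, serves both levels. For this step the calculation gives a reaction energy of -41.0 kcal/mol at B3LYP/def2-SVP and of -50.4 kcal/mol at B3LYP-D3(BJ)/def2-SVP; that is a shift of -9.4 kcal/mol. For this class (792 counted steps), the median shift is -10.1 kcal/mol and eight of ten fall between -11.9 kcal/mol and -8.1 kcal/mol; this step, one of those counted, lies inside that span. With a further step of this class in hand, the estimate of the reaction energy at B3LYP-D3(BJ)/def2-SVP is the value at B3LYP/def2-SVP less 10.1 kcal/mol, give or take 2.0 kcal/mol (how far the span above reaches from its median); the margin is on the shift between the two levels alone, not on how accurate either level is. On this step: -41.0 kcal/mol less 10.1 kcal/mol gives -51.1 kcal/mol, where B3LYP-D3(BJ)/def2-SVP gives -50.4 kcal/mol, a gap of 0.7 kcal/mol, inside the margin.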